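`c1ccc([C:2]#[N+:7][CH2-:3])cc1.FC(F)(F)OC[C:9]#[CH:4]>>FC(F)(F)OC[C:9]1=[CH:4][C:2](c2ccccc2)=[N:7][CH2:3]1`

`c1ccc([C:2]#[N+:7][CH2-:3])cc1.COCC[C:9]#[CH:4]>>COCC[C:9]1=[CH:4][C:2](c2ccccc2)=[N:7][CH2:3]1`

The two reactions shown share their class: either one, taken from left to right as drawn, is a 1,3-dipolar cycloaddition of a nitrile ylide to an alkyne.

Both reactions start from one and the same ylide: a phenyl ring on C2, C2 joined to N7 by a triple bond, and N7 joined to the methylene end C3. N7 carries the formal plus charge and C3 the formal minus charge. The other molecule on the left-hand side is in each case a terminal alkyne, with its triple bond between C9 and C4 and a hydrogen on C4. In the trifluoromethoxy member, C9 carries a methylene bearing the trifluoromethoxy group; in the methoxymethyl member, C9 carries a methylene bearing the methoxymethyl group.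

The right-hand side of each reaction is a single uncharged molecule, built on a five-membered ring of C9, C4, C2, N7 and C3. Two bonds are new in both reactions: C2-C4 and C3-C9. No pair of bonded atoms comes apart, but both triple bonds are gone: C4-C9 is a double bond in the ring, and the carbon-nitrogen triple bond of the ylide is a double bond there too.

The changed group stands on the methylene attached to C9, on both sides of each reaction. It sits on no atom whose bonds change and next to none: that methylene lies between the group and C9, which on the right-hand side is a ring atom.

The reaction energies compared are electronic ones, from the single level B3LYP-D3(BJ)/def2-SVP; for both members the reaction energy is taken between the separate, relaxed molecules of the two sides, right-hand side less left-hand side; structures are not part of the comparison: reactants and products are the gas-phase ones in both media; which member has the lower, that is the more negative, reaction energy is said only for differences above 1.0 kcal/mol.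

In the gas phase, -96.7 kcal/mol is computed as the reaction energy of the trifluoromethoxy member, -94.7 kcal/mol as that of the methoxymethyl member; the two differ by 2.0 kcal/mol, with the trifluoromethoxy member the lower.

Taken in a conductor-like polarizable continuum model of toluene, the reaction energy is -96.2 kcal/mol in the trifluoromethoxy member's case and -94.1 kcal/mol in the methoxymethyl member's: the trifluoromethoxy member is lower in reaction energy by 2.1 kcal/mol.

Subtracting the trifluoromethoxy member's reaction energy from the methoxymethyl member's gives the energy of a formal exchange: the methoxymethyl member's reaction forwards, the trifluoromethoxy member's backwards.

The trifluoromethoxy member's reaction energy shifts by +0.5 kcal/mol between the gas phase and the conductor-like model of toluene; the methoxymethyl member's shifts by +0.6 kcal/mol; with its sign, the difference is +2.0 kcal/mol before and +2.1 kcal/mol after the change, 0.1 kcal/mol apart.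

Within the class (330 counted pairs from 305 reactions), by size, reaction energies shift by 0.6 kcal/mol in the median and differences change by 0.2 kcal/mol; eight in ten differences change by no more than 0.3 kcal/mol; for the 193 pairs that can be ranked in the gas phase, the ranking in the conductor-like model of toluene is the same in 183, reversed in none and too close to call in 10; the pairs counted for the class include this pair.

Given a further pair from this class, take the difference as it stands in the gas phase and use that value in the conductor-like model of toluene: eight pairs out of ten stay within 0.3 kcal/mol; the ranking is kept in 183 of 193 ranked pairs; one reaction energy alone shifts by 0.6 kcal/mol in the median, at least double the 0.2 kcal/mol of a difference; the 0.3 kcal/mol reflects how the differences scatter, not how accurate the continuum model is.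

The rule, applied to this pair, misses by 0.1 kcal/mol, within the 0.3 kcal/mol allowed; and the trifluoromethoxy member keeps the lower reaction energy from the gas phase to the conductor-like model of toluene.

How often such an estimate holds was counted on some computed cases of the class; for further cases it may hold less often.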